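`C[S@:2](=O)c1ccoc1.C[C:9](=[O:8])[O:1][OH:4]`

Which bonds are made and broken, among S2-O4, H4-O8, O4-H4 and O4-O1, in `C[S@:2](=O)c1ccoc1.C[C:9](=[O:8])[O:1][OH:4]>>C[S@:2](=O)(c1ccoc1)=[O:4].C[C:9]([OH:8])=[O:1]`?

The step drawn here, read from left to right, is an oxidation of a sulfoxide to a sulfone by a peracid. The barrier is computed for the neutral sulfoxide and the neutral peracid in the gas phase, so it gives no rate, and this step alone does not show how a sulfoxide compares with its sulfide.

What does the sulfoxide bring to the step? Its sulfur, S2, carries a methyl group, one oxygen and a furan ring, a five-membered ring with one ring oxygen. The ring is joined to S2 through a carbon that is not bonded to that ring oxygen. S2 is drawn with a defined configuration.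

What does the peracid bring? C9 carries a methyl group, a doubly bonded O8 and a singly bonded O1. O1 is joined to O4, and O4 bears H4.

Where do O4 and H4 go? O4-O1 breaks and S2-O4 forms, which hands O4 to the sulfur. O4-H4 breaks and H4-O8 forms, which hands H4 to O8. C9-O8 drops to a single bond, and O1-C9 rises to a double bond.

What is new in the products? S2 now bears two doubly bonded oxygens, and C9 belongs to acetic acid, with O1 as its carbonyl oxygen and O8 as its hydroxyl oxygen.

Barriers from the separated molecules, in electronic energy, in the gas phase, on geometries optimised at B3LYP-D3(BJ)/def2-SVP.

Between M06-2X/def2-TZVP and ωB97M-V/def2-TZVP this step's barrier moves by -3.3 kcal/mol: from 20.7 kcal/mol to 17.4 kcal/mol. Over 44 steps of the class, computed alike, that change has a median of -3.4 kcal/mol; its middle eight tenths run from -3.8 kcal/mol to -3.1 kcal/mol: this step lies inside that span. In eight of ten or more of these steps the class's median, added to the barrier at M06-2X/def2-TZVP, gave the barrier at ωB97M-V/def2-TZVP to within 0.4 kcal/mol: on a next step of the class computed alike allow for that much. Two distances for this step: 3.3 kcal/mol between its barriers at M06-2X/def2-TZVP and at ωB97M-V/def2-TZVP as they stand, 0.1 kcal/mol once the median is added (17.3 kcal/mol): the latter is within the allowance. This step belongs to the 44 steps counted.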